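Let me read the drawing before anything else. The reaction is `CO/[CH:1]=[CH:6]/[CH:5]=[CH:3]/C.FC(F)[CH:8]=[O:4]>>CO[C@H:1]1[CH:6]=[CH:5][C@@H:3](C)[O:4][C@@H:8]1C(F)F`. The diene `C/[CH:3]=[CH:5]/[CH:6]=[CH:1]/OC` has a methoxy group on C1 and a methyl group on C3, its two ends. C6 and C5 are the inner carbons and carry only hydrogen. The aldehyde `[O:4]=[CH:8]C(F)F` has a difluoromethyl group on the carbonyl carbon C8. Two bonds must form, C1-C8 and C3-O4. C8-O4, C1-C6 and C3-C5 each drop to a single bond. C6-C5 rises to a double bond. The product `CO[C@H]1C=C[C@@H](C)O[C@@H]1C(F)F` has a six-membered ring with one oxygen in it.

Now the second member. The diene `C/[CH:3]=[CH:5]/[CH:6]=[CH:1]/COC` has a methoxymethyl group on C1. The aldehyde is unchanged, and the methyl group on C3 stays. So the change sits directly on an atom that gains a bond. In the methoxy member the oxygen is bonded to C1. In the methoxymethyl member a methylene carbon stands between that oxygen and C1.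

What would one expect from these structures? The forecaster reasoned that the oxygen on C1 would feed lone-pair density into the diene. It mistakenly expected that density to gather at C1, the end that must bond to C8, whereas a donor on C1 sends it to C6 and to the far end, C3. The forecaster judged that the methylene carbon would insulate the ether oxygen from the diene. It expected the methoxymethyl group to act much like an alkyl group. The forecaster expected the methoxy member to have the lower barrier, by a clear margin.

The level is ωB97M-V/def2-TZVP//B3LYP-D3(BJ)/def2-SVP in the gas phase, the energies are given in electronic energy and a barrier is counted from the separated molecules, unless something else is named. The members are compared by their exo transition states, and the endo ones are left out. The blind forecast that the methoxy member would have the lower barrier does not hold: the barrier in electronic energy above the separated molecules at ωB97M-V/def2-TZVP//B3LYP-D3(BJ)/def2-SVP in the gas phase for the methoxymethyl member, 17.1 kcal/mol, is lower than that for the methoxy member, 22.2 kcal/mol. As for the size of the gap, the blind forecast of 4.0 kcal/mol for the gap by which the methoxy member would lie below the other, both barriers taken in electronic energy above the separated molecules at ωB97M-V/def2-TZVP//B3LYP-D3(BJ)/def2-SVP in the gas phase, came out 9.1 kcal/mol too large. With the group on C1 changed, the barrier in electronic energy above the separated molecules at ωB97M-V/def2-TZVP//B3LYP-D3(BJ)/def2-SVP in the gas phase of the methoxymethyl member lies 5.1 kcal/mol below that of the methoxy member. The geometry calculation has its own pair of barriers, and there the barrier in electronic energy above the separated molecules at B3LYP-D3(BJ)/def2-SVP in the gas phase for the methoxy member, 15.0 kcal/mol, is higher than that for the methoxymethyl member, 9.2 kcal/mol.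

Now I open the two transition states. The group I changed sits on C1. The bond to ask about next is C1-C8, the bond that C1 itself makes. The bond orders are of Wiberg's kind, in the IAO basis, at B3LYP-D3(BJ)/def2-SVP. The two members are about the same in the C1-C8 distance and the share of its change in bond order that C1-C8 has made, all at the transition state. I note the distances as they stand. The optimised structures have 2.09 Å for C1-C8 and 1.98 Å for C3-O4 at the transition state of the methoxy member and 2.09 Å for C1-C8 and 2.08 Å for C3-O4 at the transition state of the methoxymethyl member.

That leaves the bond at the other end of the diene. C3-O4 at the transition state of the methoxy member, 1.98 Å, is shorter than that bond at the transition state of the methoxymethyl member, 2.08 Å. I check how far it has come. The share of its change in bond order that C3-O4 has made at the transition state of the methoxymethyl member, 33%, is smaller than that at the transition state of the methoxy member, 39%.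

Now where the step ends. The reaction energy in electronic energy between the separate, relaxed molecules of the two sides at ωB97M-V/def2-TZVP//B3LYP-D3(BJ)/def2-SVP in the gas phase for the methoxy member, -28.3 kcal/mol, is higher than that for the methoxymethyl member, -34.6 kcal/mol.

Does the C3-O4 distance at the transition state go along with the barrier here?

In this pair the lower barrier in electronic energy above the separated molecules at ωB97M-V/def2-TZVP//B3LYP-D3(BJ)/def2-SVP in the gas phase goes with the longer C3-O4 distance at the transition state.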